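The bonds that have to break in `O=[c:6]1[o:9][c:5](-c2ccc(-c3ccccc3Cl)s2)[n:3][s:4]1>>O=[C:6]=[O:9].Clc1ccccc1-c1ccc([C:5]#[N+:3][S-:4])s1` are C5-O9 and S4-C6, while C5-N3 and C6-O9 change their order, and no bond forms between atoms that were unbonded in the reactant. As drawn, from left to right, this step is a loss of carbon dioxide from a 1,3,4-oxathiazol-2-one to a nitrile sulfide. The reactant is a five-membered ring of S4, C6, O9, C5 and N3, in that sequence around the ring. C6 is a carbonyl carbon: it carries an exocyclic oxygen and is bonded within the ring to S4 and O9. C5 lies between O9 and N3 and is joined to N3 by the ring's carbon-nitrogen double bond. Its one substituent is a thiophene ring, attached through a carbon next to the thiophene sulfur. The other carbon next to that sulfur carries a phenyl ring, which has a chlorine atom on the carbon neighbouring the link between the two rings. N3, S4 and O9 bear no substituent outside the ring. The thiophene and chlorophenyl groups hold none of the bonds that change, and they pass unaltered into the nitrile sulfide. Breaking C5-O9 and S4-C6 opens the ring at two places and divides it into two fragments: C6 with its two oxygens, and a chain of C5, N3 and S4 that retains the nitrogen-sulfur bond. In one fragment, C6-O9 rises to a double bond, which gives carbon dioxide. In the other, C5-N3 is drawn as a triple bond, N3 carries a formal positive charge and the terminal S4 a formal negative charge. The geometries come from B3LYP-D3(BJ)/def2-SVP; the barriers, electronic energies in the gas phase, count from the reactant at its lowest located minimum. -0.5 kcal/mol: by so much this step's barrier moves from B3LYP-D3(BJ)/def2-SVP, 34.0 kcal/mol, to B3LYP-D3(BJ)/def2-TZVP, 33.5 kcal/mol. The class's own record, 170 steps computed alike: a median move of -0.6 kcal/mol, eight of ten from -1.0 kcal/mol to -0.3 kcal/mol: this step lies inside that span. What to allow for on a next step of this class computed alike: 0.4 kcal/mol around the barrier at B3LYP-D3(BJ)/def2-SVP with the class's median added, as in eight of ten or more of these steps. This step's own sum, 33.4 kcal/mol, misses its barrier at B3LYP-D3(BJ)/def2-TZVP by 0.1 kcal/mol: within the allowance; without the median added the miss is 0.5 kcal/mol; this step is one of the 170 steps counted. On the same geometries the more reliable ωB97M-V/def2-TZVP gives this step a barrier of 42.4 kcal/mol.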